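`O=[C:3]=[CH:9]C(F)(F)F.COC(=O)OC[CH:5]=[O:7]>>COC(=O)OC[C@@H:5]1[C@H:9](C(F)(F)F)[C:3](=O)[O:7]1`

`O=[C:3]=[CH:9]F.COC(=O)OC[CH:5]=[O:7]>>COC(=O)OC[C@@H:5]1[C@H:9](F)[C:3](=O)[O:7]1`

Taken from left to right as drawn, each of the two reactions is a [2+2] cycloaddition of a ketene with a carbonyl compound to a beta-lactone.

The single change is on C9: the trifluoromethyl member has a trifluoromethyl group there, and the fluoro member has a fluorine atom. The left-hand side of each reaction holds two separate molecules. One is the ketene, in which C3 is double-bonded to C9 and also carries its own oxygen, while C9 bears a hydrogen and the varied group. The other is the aldehyde, identical in both members: C5 is double-bonded to O7, and a methylene group links C5 to a methyl carbonate. The right-hand side of each reaction is one molecule, a beta-lactone with a four-membered ring. That ring runs from C5 to C9 to C3 to O7 and back to C5.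

In both members, two bonds are new on the right-hand side: C9-C5 forms, joining the ketene's C9 to the aldehyde carbon, and C3-O7 forms, joining the ketene's C3 to the aldehyde oxygen. C9-C3 drops to a single bond, and C5-O7 drops to a single bond. On the right-hand side, C5 and C9 each carry four different substituents, and the drawing gives each a defined configuration. The varied group stands directly on C9, an atom whose bonds change, on both sides: on the ketene carbon at the left, and on the ring carbon between C5 and C3 at the right.

Right-hand side less left-hand side, taken between the separate, relaxed molecules of the two sides: that is either member's reaction energy; neither kind of energy has structures of its own: structures and harmonic frequencies are those of B3LYP-D3(BJ)/def2-SVP; neither the level nor the medium changes: each number is a reaction energy at B3LYP-D3(BJ)/def2-SVP in the gas phase; two reaction energies within 1.0 kcal/mol of each other are too close to call; otherwise the more negative one is named as the lower; zero-point correction means adding, for each molecule, the energy that its harmonic vibrations keep at absolute zero.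

In electronic energy the reaction energy of the trifluoromethyl member is -32.4 kcal/mol and that of the fluoro member -44.8 kcal/mol, so that the fluoro member lies 12.4 kcal/mol lower.

In the zero-point-corrected energy, -27.6 kcal/mol is computed as the reaction energy of the trifluoromethyl member, -39.8 kcal/mol as that of the fluoro member, so that the fluoro member lies 12.2 kcal/mol lower.

Subtracting the trifluoromethyl member's reaction energy from the fluoro member's gives the energy of a formal exchange: the fluoro member's reaction forwards, the trifluoromethyl member's backwards.

The step from electronic energy to the zero-point-corrected energy changes the reaction energy of the trifluoromethyl member by +4.8 kcal/mol and that of the fluoro member by +5.0 kcal/mol; the difference was -12.4 kcal/mol and becomes -12.2 kcal/mol: a change of 0.2 kcal/mol.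

The count for this class covers 461 pairs built from 357 reactions: one reaction energy shifts by 4.8 kcal/mol and a pair's difference by 0.2 kcal/mol (median sizes); in eight pairs out of ten the difference changes by 0.4 kcal/mol at most; 393 pairs can be ranked in electronic energy, and in the zero-point-corrected energy the ranking is unchanged in 388, reversed in none and lost, as too close, in 5; the pairs counted for the class include this pair.

For a pair of the class that was not counted, take the difference in the zero-point-corrected energy to be its value in electronic energy: within 0.4 kcal/mol of that value eight times out of ten; in 388 of the 393 ranked pairs the lower member stays the same; a difference changes by 0.2 kcal/mol in the median, a reaction energy on its own shifts by 4.8 kcal/mol: at least twice as much; whether the harmonic treatment is right in itself, these counts do not say.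

Held against that rule, this pair's difference changes by 0.2 kcal/mol, within the rule's 0.4 kcal/mol; in electronic energy as in the zero-point-corrected energy, the lower reaction energy belongs to the fluoro member.

How often such an estimate holds was counted on some computed cases of the class; for further cases it may hold less often.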